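Bonds to be made and broken in `C[C:7]#[CH:4].c1cc([S:5][OH:2])ccn1>>C/[CH:7]=[CH:4]/[S@:5](c1ccncc1)=[O:2]`: C7-H2 and C4-S5 form, O2-H2 breaks. The step drawn here, read from left to right, is a syn addition of a sulfenic acid to an alkyne over five centres, giving the vinyl sulfoxide. The alkyne is propyne. C4 is its terminal carbon and bears one hydrogen, C7 is the inner carbon and bears the methyl group, and C7-C4 is drawn triple. The sulfenic acid is built on a pyridine ring, with S5 on the ring carbon opposite the ring nitrogen. As drawn, S5 has two neighbours in the acid, that ring carbon and O2, joined to each by a single bond, and H2 is the one hydrogen on O2. What is new in the product: C7 bears the former H2 beside its methyl group, C4 bears S5 beside its own hydrogen, and C7-C4 is drawn double. S5 now has three neighbours, carries O2 by a double bond and is drawn as a stereocentre, while O2 bears no hydrogen. The methyl group and S5 are drawn trans across the double bond, which places H2 and S5 on the same side of it. Harmonic frequencies, geometries and energies all come from B3LYP-D3(BJ)/def2-SVP; ideal gases, 1 atm each, 298.15 K; both barriers are heights above the separated molecules; throughout this class two molecules meet at the saddle point. A free energy of activation holds more than the electronic barrier: the changes in zero-point energy and thermal enthalpy, and the entropy change times minus the temperature. For this step the calculation gives 12.4 kcal/mol in electronic energy and 21.8 kcal/mol in free energy: its correction is +9.4 kcal/mol. Taken alone the entropy term amounts to +11.5 kcal/mol; joining two freely moving molecules into one unit at the saddle point trades translation and rotation for vibration. Counted over 338 of the class's steps, the correction has a median of +10.7 kcal/mol; the middle four fifths reach from +9.4 kcal/mol to +12.2 kcal/mol; the step told here lies at the lower end of that range. With 10.7 kcal/mol added, the electronic barrier met the barrier in free energy within 1.5 kcal/mol in at least four of five counted steps; the same serves for a further step of the class. For this step the sum is 23.1 kcal/mol, the computed barrier 21.8 kcal/mol: a gap of 1.3 kcal/mol, inside the margin.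

How often such an estimate holds was counted on some computed cases of the class; for further cases it may hold less often.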